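Take the structures as drawn: `[C@H]1([N:4](C)Cc2[nH]c3c(cccc3CN)n2)c2c(cccn2)CCC1.C([CH2:9][Br:5])=C>>C=C[CH2:9][N@@+:4](C)(Cc1nc2cccc(CN)c2[nH]1)[C@@H]1CCCc2cccnc21.[Br-:5]`. Look at the two reacting atoms. N4 is a tertiary amine nitrogen: it carries a methyl group, a methylene group that links it to a fused ring system bearing an aminomethyl group, and a ring carbon that is a stereocentre. C9 is the methylene carbon of the allyl bromide, and it carries Br5 and a vinyl group. Across the arrow, N4-C9 forms and C9-Br5 breaks. In the product N4 bears four carbon groups and a formal positive charge, and Br5 is a bromide ion.

As drawn, the step is a halide displacement at carbon by a tertiary amine.

How high is the barrier of this step? And when you say "the barrier", which kind of energy do you mean, and from where do you count? You need a convention before any number: counting starts at the separated molecules, with gas-phase electronic energy, except where stated. OrbMol v2 (a neural network potential) produced the structures and energies.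

Begin with the bare electronic energy. What does the saddle point cost? The calculation returns a barrier of 18.1 kcal/mol in electronic energy above the isolated molecules. One starting conformer stands behind the barrier.

Next, the kind of energy. What does the treatment of low modes after Grimme do? It counts each vibration as lying between an oscillator and a free rotor, the softer the vibration, the closer to the rotor. And the effect on this step? In free energy (low modes after Grimme, 298 K, 1 atm), the barrier counted from the separate molecules lies 15.5 kcal/mol higher than in electronic energy. You now quote a barrier of 33.6 kcal/mol in free energy above the separated molecules.

Now the zero. From where is the barrier counted? Two partners offer two choices: the separate molecules, or the pair once it has come together as one minimum. From the partners' complex the electronic barrier is 6.6 kcal/mol higher than from the separate molecules. That gives you a barrier of 24.7 kcal/mol in electronic energy above the complex of the two partners. The same saddle point also carries a barrier of 27.2 kcal/mol in free energy above the partners' complex. The potential imitates ωB97M-V with def2-TZVPD.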